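Look at the drawing and ask what sits on the reacting atoms: `OC(O)C[CH2:2][N+:6]#[C-:7]>>OC(O)C[CH2:2][C:7]#[N:6]`. In this step a carbon-carbon bond forms and a carbon-nitrogen bond breaks; the steps of its class, steps that start from one molecule, taken from a public data set and computed anew, all share this pattern of bonds between the same elements. The sorting looks at the changing bonds and at which of them share an atom, at nothing beyond in the molecule; the members hold up to 10 non-hydrogen atoms.

What is C2 in the reactant? It is a methylene carbon with two hydrogens, bonded to a second methylene carbon on one side and to N6 on the other. What sits on N6? It carries a formal plus charge and has two neighbours, C2 and C7, with a triple bond to C7. And C7? It is the terminal atom of an isocyanide group, carries a formal minus charge, and bears no hydrogen and no further atom. C2 and N6 are directly bonded; C2 and C7 are not, as N6 stands between them in the drawing. The methylene neighbour of C2 is bonded in turn to a carbon with one hydrogen and two hydroxyl groups, a geminal diol, and no hydroxyl group stands on a reacting atom.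

Which bonds have to change? There are two: C2-C7 forms and C2-N6 breaks. C2 stands at one end of both bonds. What is new in the product? The new bond is C2-C7, and the group on C2 is now a cyano group: C7 bears C2 and N6, N6 is the terminal atom, and neither atom carries a formal charge.

B3LYP-D3(BJ)/def2-SVP for energies, geometries and harmonic frequencies alike, an ideal gas at 298.15 K and 1 atm; in this class one molecule passes through the saddle point, and barriers count from the minimum at the reactant end of the path. To the electronic barrier are added the changes in zero-point energy and thermal enthalpy and the entropy term, which is minus the temperature times the change in entropy. This step's barrier: 43.6 kcal/mol in electronic energy, 41.8 kcal/mol in free energy; the correction is -1.8 kcal/mol. 135 steps counted for the class: a median correction of -1.6 kcal/mol, four in five between -3.1 kcal/mol and -0.2 kcal/mol; this step's correction lies inside that range. An estimate for a further step of the class: its electronic barrier with 1.6 kcal/mol taken off, give or take 1.5 kcal/mol; at least four counted steps in five bear that out. 43.6 kcal/mol less 1.6 kcal/mol leaves 42.0 kcal/mol; computed: 41.8 kcal/mol; the gap, 0.2 kcal/mol, lies inside the margin.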